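`O=c1o[cH:3][cH:1][cH:4][cH:2]1.Cc1ccc([CH:8]=[CH2:6])cc1>>Cc1ccc([C@H:8]2[C@@H:2]3C(=O)O[C@@H:3]([CH:1]=[CH:4]3)[CH2:6]2)cc1`

`O=c1o[cH:3][cH:1][cH:4][cH:2]1.CC(=O)N[CH:8]=[CH2:6]>>CC(=O)N[C@@H:8]1[C@H:2]2C(=O)O[C@H:3]([CH:1]=[CH:4]2)[CH2:6]1`

Read from left to right, both reactions drawn here are of one class: each is a Diels-Alder reaction of a 2-pyrone with an alkene.

One thing differs between the two structures: the group on C8 of the alkene, which is 4-methylphenyl in the 4-methylphenyl member and acetamido in the acetamido member. The pyrone is the same molecule in both, and its ring holds a single oxygen atom. Going round from the ring oxygen, the atoms are C3, C1, C4, C2 and then the carbonyl carbon, which closes back onto that oxygen. It is the diene here, with C3 and C2 as its ends.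

The alkene in each member has two carbons, C8 and C6. C6 is a plain methylene end, and C8 carries one hydrogen plus the group. In the 4-methylphenyl member, C8 is bonded to a benzene ring carbon, with a methyl group para to it on that ring. In the acetamido member, C8 is bonded to the nitrogen of an acetyl amide.

Both reactions run the same way as drawn: C2-C8 forms and C3-C6 forms, and no bond breaks. C2-C4, C1-C3 and C8-C6 each drop to a single bond, and C4-C1 rises to a double bond. The group therefore sits directly on an atom that gains a new bond.

Each product is a bicyclic lactone with two bridgehead carbons joined by three bridges of two atoms each. C2 and C3 are the bridgeheads, and the bridges are the ester unit, C4-C1 and C8-C6. The group stays on C8.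

The zero of both barriers is the separated molecules; gaps of 1.0 kcal/mol or less are left uncalled; the energies at both levels rest on the geometries optimised at B3LYP-D3(BJ)/def2-SVP; the numbers compared are electronic energies in the gas phase. The 4-methylphenyl member comes to a barrier of 24.3 kcal/mol at B3LYP/def2-SVP, the acetamido member to one of 25.5 kcal/mol; between the two lies a gap of 1.2 kcal/mol, the 4-methylphenyl member being the lower. For the 4-methylphenyl member the barrier at B3LYP-D3(BJ)/def2-SVP is 13.3 kcal/mol, for the acetamido member it is 15.7 kcal/mol: the 4-methylphenyl member has the lower barrier, by 2.4 kcal/mol. Set against B3LYP/def2-SVP, B3LYP-D3(BJ)/def2-SVP moves the 4-methylphenyl member's barrier by -11.0 kcal/mol and the acetamido member's by -9.8 kcal/mol; taken as the acetamido member's barrier less the 4-methylphenyl member's, the gap is +1.2 kcal/mol at B3LYP/def2-SVP and +2.4 kcal/mol at B3LYP-D3(BJ)/def2-SVP, a move of 1.2 kcal/mol. Over 178 counted pairs, made of 125 reactions of this class, a barrier's move has a median size of 11.0 kcal/mol, a gap's move one of 0.8 kcal/mol, and eight of ten gaps move by no more than 1.4 kcal/mol; among the 122 pairs with a called gap at B3LYP/def2-SVP the order is the same at B3LYP-D3(BJ)/def2-SVP for 107, the other way round for 1 and too close to call for 14; this pair is one of those counted. With a further pair of the class in view, the gap at B3LYP-D3(BJ)/def2-SVP is estimated as the gap at B3LYP/def2-SVP, plus or minus 1.4 kcal/mol in eight cases of ten; against a gap's 0.8 kcal/mol, a barrier's own median move is 11.0 kcal/mol: twice as much or more; how true either level is lies outside these numbers. With 1.2 kcal/mol, the move of this pair's gap lies within the allowance of 1.4 kcal/mol; and the order stands: the lower barrier is the 4-methylphenyl member's at B3LYP/def2-SVP and at B3LYP-D3(BJ)/def2-SVP.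

How often such an estimate holds was counted on some computed cases of the class; for further cases it may hold less often.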